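`c1(nnn(-c2ccc([N+]([O-])=O)cc2)c1)-c1ccc([C:2]([O-:7])=O)cc1.[CH3:5][Br:3]`

The single change between the two reactions sits on C5, the carbon that bears Br3: in the bromomethane `[CH3:5][Br:3]` C5 carries three hydrogens, in the bromoethane `C[CH2:5][Br:3]` two hydrogens and a methyl group. The other partner is one substrate in both cases, `[O-][N+](=O)c1ccc(cc1)-n1nnc(-c2ccc(cc2)[C:2]([O-:7])=O)c1`, a carboxylate joined through a benzene ring to a triazole ring that bears a nitrophenyl group. The reactions as drawn are `c1(nnn(-c2ccc([N+]([O-])=O)cc2)c1)-c1ccc([C:2]([O-:7])=O)cc1.[CH3:5][Br:3]>>c1([N+](=O)[O-])ccc(cc1)-n1nnc(c1)-c1ccc(cc1)[C:2]([O:7][CH3:5])=O.[Br-:3]` and `n1nn(-c2ccc(cc2)[N+]([O-])=O)cc1-c1ccc(cc1)[C:2](=O)[O-:7].C[CH2:5][Br:3]>>C[CH2:5][O:7][C:2](c1ccc(-c2nnn(c2)-c2ccc([N+](=O)[O-])cc2)cc1)=O.[Br-:3]`. In each, O7 of the carboxylate group and C5 form a new bond, C5-Br3 breaks, and the products are an ester and bromide. C5 and Br3 belong to the partner that was changed, while O7 and C2 lie in the substrate. The methyl group of the bromoethane stands on C5, the atom shared by both changing bonds, and is bonded to neither O7 nor Br3. Each step is a displacement of halide from an alkyl halide by a carboxylate.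

What does this one group on C5 do to the barrier of the step? And how do the two bonds at C5 look at the transition state of each member?

For the energies that answer the first question, gas-phase electronic energy is meant, counted from the partners' complex, unless said otherwise. The neural network potential OrbMol v2 supplied coordinates and energies. On the barrier itself, going from the bromomethane member to the bromoethane member raises the barrier by 5.6 kcal/mol, from 13.0 kcal/mol to 18.6 kcal/mol. The path began from one starting conformer.

The transition states can now be read one bond at a time. C5-Br3 is the bond that each partner brings into the reaction, and the changed carbon is one of its two atoms. How long is it in each member? In the optimised structures, C5-Br3 at the transition state of the bromomethane member, 2.38 Å, is shorter than that bond at the transition state of the bromoethane member, 2.52 Å. The new bond comes from the substrate's oxygen, which is the same in both reactions. How long is it at each transition state? For this bond, O7-C5 at the transition state of the bromomethane member, 2.02 Å, and that bond at the transition state of the bromoethane member, 2.01 Å, are about the same. The potential stands in for ωB97M-V/def2-TZVPD.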